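A: Here is the step as drawn: `[CH:1](=[CH2:2])CN(C(COc1ccc(Cl)cc1C(c1cc(C#N)cc(c1)C)=O)=O)c1c(C)nc(S(=O)(N)=O)c[c:9]1>>c1(C(=O)c2cc(C#N)cc(C)c2)c(ccc(c1)Cl)OCC(=O)N1C[C@H:1]([c:9]2cc(nc(C)c12)S(=O)(N)=O)[CH2:2]`

B: What sits on the reacting atoms?

A: C9 is a pyridine ring carbon with the unpaired electron and no hydrogen. One ring neighbour bears a hydrogen; the other bears the amide nitrogen. That nitrogen also carries the allyl group, through a methylene, and C1 is the inner alkene carbon of that group, C2 the terminal one. The methyl group stands on the next ring carbon beyond the nitrogen, and the sulfonamide group stands across the ring. The acyl side of the amide holds the aryl ketone and the cyano group.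

B: And what changes?

A: What happens here is a closure of a five-membered ring by an aryl radical onto an allyl group.

B: Which bonds are involved?

A: C1-C9 forms, and C2-C1 drops to a single bond. No bond breaks. In the product, C2 is a methylene radical on C1.

B: How far apart are C1 and C9 in the saddle point, and how has C2-C1 responded there?

A: The optimised structure shows C1-C9 measuring 2.30 Å in the transition structure and a C2-C1 distance of 1.35 Å at the transition state.

B: What are the reference values on either side?

A: For the alkene carbons, the calculation shows C2-C1 at 1.33 Å at the start of the path and a C2-C1 distance of 1.48 Å in the path's last minimum. The ring bond in the product shows C1-C9 of length 1.52 Å at the path's end.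

B: How high is the barrier, then?

A: For the energies, gas-phase electronic energy is meant, counted from the path's first minimum. The neural network potential OrbMol v2 yielded both geometries and energies. The ring closure has a 1.8 kcal/mol barrier. The barrier rests on one initial conformer.

B: And where does the step finish?

A: The calculation puts it at a -34.0 kcal/mol reaction energy from start to end of the path. The potential imitates ωB97M-V in def2-TZVPD.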